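`C[C:5](=[O:7])[CH:9]=[C:3]=[O:2].C[Si](C)(C)[C:10]#[CH:6]>>C[Si](C)(C)[c:10]1[c:3](=[O:2])[cH:9][c:5](C)[o:7][cH:6]1`

`C[C:5](=[O:7])[CH:9]=[C:3]=[O:2].FC(F)(F)[C:10]#[CH:6]>>C[c:5]1[o:7][cH:6][c:10](C(F)(F)F)[c:3](=[O:2])[cH:9]1`

The two reactions drawn here belong to one class: read from left to right, each is a [4+2] cycloaddition of an alpha-oxoketene with an alkyne to a 4H-pyran-4-one.

The trimethylsilyl member and the trifluoromethyl member differ in one group, the substituent on the alkyne carbon C10, and each member is named for the group it carries there. The other partner is the same in both: an alpha-oxoketene, in which the ketene carbon C3 carries O2 and is double-bonded to C9, while C9 is joined to the carbonyl carbon C5, which carries O7 and a methyl group. The alkyne is terminal: C6 bears a hydrogen and is triple-bonded to C10. In both members two bonds form, O7-C6 and C3-C10, and no bond breaks as drawn. C5-C9 rises to a double bond. O7-C5 drops to a single bond, and C9-C3 drops to a single bond. C6-C10 goes from a triple to a double bond. The changed group therefore stands on an atom of a new bond, C10, and the hydrogen stands on C6, an atom of the other new bond. Each product is a six-membered ring of five carbons and one oxygen. In it O7 links C5 and C6, C3 keeps its carbonyl oxygen O2, and the changed group stays on C10, between C3 and C6.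

No lower barrier is named where the two lie within 1.0 kcal/mol; no structure is optimised anew in the solvent model: the geometries are the gas-phase ones; either member's barrier starts from the separated molecules; the kind of energy and the level stay the same throughout: electronic energy, at B3LYP-D3(BJ)/def2-SVP.

In the gas phase one finds a barrier of 11.6 kcal/mol for the trimethylsilyl member and of 13.8 kcal/mol for the trifluoromethyl member; the trimethylsilyl member's is the lower by 2.2 kcal/mol.

In a conductor-like polarizable continuum model of toluene, the trimethylsilyl member has a barrier of 13.5 kcal/mol and the trifluoromethyl member one of 15.2 kcal/mol, a gap of 1.7 kcal/mol with the trimethylsilyl member as the lower.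

The barriers move by +1.9 kcal/mol for the trimethylsilyl member and by +1.4 kcal/mol for the trifluoromethyl member between the gas phase and the conductor-like model of toluene; taken as the trifluoromethyl member's barrier less the trimethylsilyl member's, the gap is +2.2 kcal/mol in the gas phase and +1.7 kcal/mol in the conductor-like model of toluene, a move of 0.5 kcal/mol.

Across 299 counted pairs of 216 reactions in this class, a single barrier moves by a median of 1.4 kcal/mol, the gap of a pair by a median of 0.2 kcal/mol, signs left aside; eight of ten gaps keep within 0.4 kcal/mol; the order that is called in the gas phase, in 196 pairs, stands in the conductor-like model of toluene in 181, is turned round in none and is too close to call in 15; this pair is one of those counted.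

As for a further pair of this class, the gap in the gas phase carries over to the conductor-like model of toluene as it is, within 0.4 kcal/mol in eight cases of ten; the barriers themselves move at least twice as far: 1.4 kcal/mol in the median against 0.2 kcal/mol; these numbers leave aside how near the continuum model comes to the truth.

Here the gap moves by 0.5 kcal/mol and so lies beyond the 0.4 kcal/mol that eight of ten keep; the pair's order holds: the trimethylsilyl member has the lower barrier in the gas phase and in the conductor-like model of toluene.

How often such an estimate holds was counted on some computed cases of the class; for further cases it may hold less often.

Outside that comparison, on the same geometries, the more reliable ωB97M-V/def2-TZVP gives gas-phase barriers of 20.0 kcal/mol for the trimethylsilyl member and 21.4 kcal/mol for the trifluoromethyl member.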